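We start with what the forecaster can see: the structures, the list of bonds that change, the level and the medium. What it cannot see is any number from the calculation. So let us put the same drawing on the board and stay with it for a moment: `O[NH:5][NH:7]O>>[H][H].O/[N:5]=[N:7]\O`.

On the left we have two nitrogens joined to each other. Each carries a hydroxyl group and one hydrogen, H5 on N5 and H7 on N7. On the right we have a hydrogen molecule built from H5 and H7, and beside it a molecule whose two nitrogens are joined by a double bond and still carry their hydroxyl groups. So H7-H5 forms, N7-H7 and N5-H5 break, and N7-N5 rises to a double bond. All of this belongs to one step, and at the transition state the reacting atoms form a ring of four atoms, namely H5, N5, N7 and H7.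

Now let us follow the forecaster from this drawing. The forecaster pictured both hydrogens leaving in one four-center event. The forecaster reasoned that H5 and H7 would have to approach each other while still partly bonded to their nitrogens. It reasoned that overlap between the hydrogens would be poor with the double bond only partly formed. The forecaster judged the cost of this elimination by the barriers of hydrazine-like systems. The forecaster argued that lone pairs on the oxygens should support the developing double bond. It argued that the electronegative oxygens should loosen the bonds to hydrogen. It argued that lone-pair repulsion should raise the energy of the reactant relative to the product. The barrier was therefore expected to sit a bit under the value for bare hydrazine.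

The forecaster then turned to the geometry. The forecaster assumed that the new bond between H5 and H7 would already be short at the transition state. It assumed that N5-H5 and N7-H7 would be clearly stretched there. The forecaster judged that bond breaking and bond forming should be about equally complete. It therefore expected a central transition state.

Let us open the calculation and begin with the energy. Energies are given in electronic energy at ωB97M-V/def2-TZVP//B3LYP-D3(BJ)/def2-SVP in the gas phase, unless something else is named, and a barrier is counted from the minimum at the reactant end of the path. For this step the calculation gives a 92.1 kcal/mol barrier in electronic energy above the minimum at the reactant end of the path at ωB97M-V/def2-TZVP//B3LYP-D3(BJ)/def2-SVP in the gas phase. The blind forecast of 72.0 kcal/mol for the barrier in electronic energy above the minimum at the reactant end of the path at ωB97M-V/def2-TZVP//B3LYP-D3(BJ)/def2-SVP in the gas phase lies 20.1 kcal/mol under the calculated value. The step as a whole carries a reaction energy in electronic energy between the minima at the two ends of the path at ωB97M-V/def2-TZVP//B3LYP-D3(BJ)/def2-SVP in the gas phase that comes to 4.3 kcal/mol.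

Next we look at the saddle point itself. The structure there has a single imaginary frequency of 1890i cm-1, and the path has a single stage.

Take the new bond between the two hydrogens. The optimised structures have H7-H5 measuring 0.76 Å at the product end of the path and H7-H5 measuring 1.02 Å at the transition state. The forecast of 1.05 Å for H7-H5 is 0.03 Å longer than the calculated value and counts as a hit.

Now we move to the bonds that break, with the one on N5 on the board. Here we find N5-H5 measuring 1.03 Å at the reactant end of the path and N5-H5 measuring 1.43 Å at the transition state. The forecast of 1.36 Å for N5-H5 is 0.07 Å shorter than the calculated value and counts as a hit.

On the other nitrogen we read N7-H7 measuring 1.03 Å at the reactant end of the path and N7-H7 measuring 1.43 Å at the transition state. N7-H7 at the transition state, 1.43 Å, and N5-H5, 1.43 Å, are about the same.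

Let us go from distances to the electrons. Here the charges are IAO charges and the bond orders are of Wiberg's kind, in the IAO basis, at B3LYP-D3(BJ)/def2-SVP. In the ring we find an H7-H5 bond order of 0.37 at the transition state, and between the nitrogens we find an N7-N5 bond order of 1.37. The bond order of N7-H7 at the transition state, 0.45, and that of N5-H5, 0.45, are about the same.

For the charges we take one hydrogen and its nitrogen, each at both places. The calculation has a charge of 0.25 e on H7 at the reactant end of the path and a charge of 0.08 e on H7 at the transition state. Its neighbour shows a charge of -0.15 e on N7 at the reactant end of the path and a charge of -0.06 e on N7 at the transition state.

What does the motion across the saddle point look like? H7-H5 makes up 52% of the stretching of the three forming and breaking bonds in the imaginary mode. N7-H7 makes up 24% of the stretching of the three forming and breaking bonds in the imaginary mode, and N5-H5 makes up 24% of the stretching of the three forming and breaking bonds in the imaginary mode.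

How far has each bond come? H7-H5 has made 38% of its change in bond order at the transition state. N7-H7 has made 51% of its change in bond order, and N5-H5 has made 51% of its change in bond order. Along the path N7-H7 and N5-H5 change together. The three forming and breaking bonds have made 46% of their change in bond order on average at the transition state. The blind forecast that the transition state would be central holds: the saddle point is central.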